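Which bonds change in `C[C@@:5]1(c2ccc(Cl)cc2)[CH2:3][C:8](=O)[O:1]1>>C[C:5](c1ccc(Cl)cc1)=[O:1].O=[C:8]=[CH2:3]`, and what margin do I keep on a further step like it?

Two bonds break: C3-C5 and O1-C8. As drawn, from left to right, this step is a [2+2] cycloreversion of a beta-lactone to a ketene and a carbonyl compound. Let us take the molecules one at a time. The reactant, `C[C@@:5]1(c2ccc(Cl)cc2)[CH2:3][C:8](=O)[O:1]1`, has a four-membered ring made of C5, C3, C8 and O1. C5 is the ring carbon bound to O1, and it also carries a methyl group and a para-chlorophenyl group. With C3 as its fourth partner, it bears four different substituents, and the drawing fixes its configuration. C3 is a methylene carbon lying between C5 and C8. C8 is the carbonyl carbon of the lactone, and it is bound to the ring oxygen O1 as well as to its own carbonyl oxygen. The product side has two molecules. One is `C[C:5](=[O:1])c1ccc(Cl)cc1`, a ketone whose carbonyl carbon is C5 and whose carbonyl oxygen is O1: C5-O1 rises to a double bond. This ketone is achiral, so the configuration drawn at C5 is gone. The other is `[CH2:3]=[C:8]=O`, the ketene, with C3 as its methylene end and C8 as the carbon bearing the oxygen: C3-C8 rises to a double bond.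

All energies are electronic energies in the gas phase; one set of geometries, optimised at B3LYP-D3(BJ)/def2-SVP, serves both levels; reaction energies are differences between the separate, relaxed molecules of the two sides. From B3LYP-D3(BJ)/def2-SVP to ωB97M-V/def2-TZVP this step's reaction energy goes from 25.1 kcal/mol to 26.5 kcal/mol; the shift is +1.4 kcal/mol. Among the 167 steps counted for this class, the shift has a median of +1.3 kcal/mol, eight of ten from 0.0 kcal/mol to +1.8 kcal/mol; among those counted, this step lies inside that span. For a further step of this class, its reaction energy at B3LYP-D3(BJ)/def2-SVP plus 1.3 kcal/mol stands for the one at ωB97M-V/def2-TZVP, usually to within 1.3 kcal/mol, that span's farthest reach from its median; such a margin covers the move from one level to the other and says nothing of the error left at the second. For this step the rule yields 25.1 kcal/mol plus 1.3 kcal/mol, that is 26.4 kcal/mol; the calculation at ωB97M-V/def2-TZVP has 26.5 kcal/mol; 0.1 kcal/mol apart, inside the margin.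

How often such an estimate holds was counted on some computed cases of the class; for further cases it may hold less often.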